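`COC[C:8]1=[CH:7][S:4][C:5](C)(C)[CH:1]=[CH:9]1`

Look at the ring as drawn. You have six ring atoms, one of them sulfur. S4 is bonded to C5, a saturated carbon carrying two methyl groups, and on its other side to C7, a ring carbon with one hydrogen. C7 is double-bonded to C8, which carries the methoxymethyl group. C5 has C1 as its other ring neighbour, and C1 is double-bonded to C9. Here is the step: `COC[C:8]1=[CH:7][S:4][C:5](C)(C)[CH:1]=[CH:9]1>>COC/[C:8]([CH:7]=[S:4])=[CH:9]/[CH:1]=[C:5](C)C`.

The step drawn here, read from left to right, is a six-electron ring opening of a 2H-thiopyran, in which the bond from sulfur to the saturated ring carbon breaks, to an open-chain thiocarbonyl compound with a cis middle double bond.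

Which bonds change? S4-C5 breaks. S4-C7 rises to a double bond, C5-C1 rises to a double bond, and C9-C8 rises to a double bond. C1-C9 drops to a single bond, and C8-C7 drops to a single bond.

What should this cost? The forecaster reasoned that the step would trade a sigma bond for a weak carbon-sulfur pi bond. From the structures one would expect the open chain to sit above the ring, so the opening should cost energy. The forecaster thought that the two methyl groups on C5 and the conjugation along the chain would recover part of that cost. The forecaster pictured the transition state with a partly broken carbon-sulfur bond to a tertiary centre, and it expected the opening to be harder than in an oxygen analogue.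

Now for the numbers. The level is ωB97M-V/def2-TZVP//B3LYP-D3(BJ)/def2-SVP in the gas phase, the energies are given in electronic energy and a barrier is counted from the reactant at its lowest located minimum, unless something else is named. How high is the barrier? The calculation gives a 32.1 kcal/mol barrier above the reactant at its lowest located minimum, in electronic energy at ωB97M-V/def2-TZVP//B3LYP-D3(BJ)/def2-SVP in the gas phase. The blind forecast of 31.0 kcal/mol for the barrier in electronic energy above the reactant at its lowest located minimum at ωB97M-V/def2-TZVP//B3LYP-D3(BJ)/def2-SVP in the gas phase proved 1.1 kcal/mol too low, which counts as a hit.

That is one saddle point, and you can quote its barrier in several kinds of energy, so walk through them in turn. Next comes a 30.7 kcal/mol barrier above the reactant at its lowest located minimum, in electronic energy with zero-point energy at ωB97M-V/def2-TZVP//B3LYP-D3(BJ)/def2-SVP in the gas phase. Then you reach a 30.8 kcal/mol barrier above the reactant at its lowest located minimum, in enthalpy at ωB97M-V/def2-TZVP//B3LYP-D3(BJ)/def2-SVP in the gas phase. One step on stands a 30.5 kcal/mol barrier above the reactant at its lowest located minimum, in free energy (harmonic, 1 atm) at ωB97M-V/def2-TZVP//B3LYP-D3(BJ)/def2-SVP in the gas phase. What about the low modes? Their treatment brings a 30.4 kcal/mol barrier above the reactant at its lowest located minimum, in free energy (low modes after Grimme, 1 atm) at ωB97M-V/def2-TZVP//B3LYP-D3(BJ)/def2-SVP in the gas phase.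

The standard state is the reference at which a free energy is quoted: a fixed pressure for a gas, a fixed concentration for a dissolved species. What does a change of reference give you? For the harmonic treatment you find a 30.5 kcal/mol barrier above the reactant at its lowest located minimum, in free energy (harmonic, 1 M) at ωB97M-V/def2-TZVP//B3LYP-D3(BJ)/def2-SVP in the gas phase. With the low modes treated as before, you find a 30.4 kcal/mol barrier above the reactant at its lowest located minimum, in free energy (low modes after Grimme, 1 M) at ωB97M-V/def2-TZVP//B3LYP-D3(BJ)/def2-SVP in the gas phase.

From where do you count? All the barriers so far start at the reactant at its lowest located minimum. Take the minimum at the reactant end of the path as your zero and you have a 32.1 kcal/mol barrier above the minimum at the reactant end of the path, in electronic energy at ωB97M-V/def2-TZVP//B3LYP-D3(BJ)/def2-SVP in the gas phase.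

Where does the step lead? The calculation finds a reaction energy of 17.8 kcal/mol between the reactant and the product, each at its lowest located minimum, in electronic energy at ωB97M-V/def2-TZVP//B3LYP-D3(BJ)/def2-SVP in the gas phase. The blind forecast of 10.0 kcal/mol for the reaction energy in electronic energy between the reactant and the product, each at its lowest located minimum at ωB97M-V/def2-TZVP//B3LYP-D3(BJ)/def2-SVP in the gas phase proved 7.8 kcal/mol too low. The path's ends show a reaction energy of 26.8 kcal/mol between the minima at the two ends of the path, in electronic energy at ωB97M-V/def2-TZVP//B3LYP-D3(BJ)/def2-SVP in the gas phase. Those ends also show a reaction energy of 20.3 kcal/mol between the minima at the two ends of the path, in electronic energy at B3LYP-D3(BJ)/def2-SVP in the gas phase.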